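`CC(C)C/[CH:2]=[CH:9]/[CH2:4][SiH:1](C)C>>CC(C)C[C@H:2]([CH:9]=[CH2:4])[SiH:1](C)C`

`C[SiH:1](C)[CH2:4]/[CH:9]=[CH:2]/Oc1ccccc1>>C[SiH:1](C)[C@H:2](Oc1ccccc1)[CH:9]=[CH2:4]`

Each of the two reactions drawn here, read from left to right, is a 1,3-silyl shift of an allylsilane.

The single change between the two structures lies on C2: the isobutyl member carries an isobutyl group there, and the phenoxy member carries a phenoxy group, bound to C2 through its oxygen atom. Elsewhere the two reactants are drawn alike. C2 is an alkene carbon with one hydrogen, double-bonded to C9, and the double bond is drawn trans. C9 is joined to the methylene carbon C4, and C4 bears the silicon atom Si1, which also holds one hydrogen and two methyl groups. In both reactions, the Si1-C2 bond forms at the very carbon that carries the varied group, and the Si1-C4 bond breaks. C4-C9 rises to a double bond and C9-C2 drops to a single bond. Each product is an isomer of its reactant and is again an allylsilane. Its C2 is a saturated stereocentre with four different substituents: one hydrogen, the varied group, Si1 with its hydrogen and two methyl groups, and a vinyl group made up of C9 and the terminal methylene carbon C4.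

One set of geometries, from B3LYP-D3(BJ)/def2-SVP, serves both levels; both members' barriers are counted from the reactant at its lowest located minimum; the numbers compared are electronic energies in the gas phase; two barriers that lie 1.0 kcal/mol or less apart count as too close to call. The barriers at B3LYP-D3(BJ)/def2-SVP are 51.3 kcal/mol for the isobutyl member and 53.1 kcal/mol for the phenoxy member; the isobutyl member's is the lower by 1.8 kcal/mol. For the isobutyl member the barrier at ωB97M-V/def2-TZVP is 48.9 kcal/mol, for the phenoxy member it is 51.7 kcal/mol; between the two lies a gap of 2.8 kcal/mol, the isobutyl member being the lower. The isobutyl member's barrier moves by -2.4 kcal/mol from B3LYP-D3(BJ)/def2-SVP to ωB97M-V/def2-TZVP, the phenoxy member's by -1.4 kcal/mol; the gap, the phenoxy member's barrier less the isobutyl member's, goes from +1.8 kcal/mol to +2.8 kcal/mol: a move of 1.0 kcal/mol. Taking the counted pairs of the class together, 245 pairs of 186 reactions, the sizes of the moves have these medians: 0.8 kcal/mol for a barrier, 0.5 kcal/mol for a gap; for eight of ten gaps the move is 1.5 kcal/mol or less; 158 of the pairs have a gap that is called at B3LYP-D3(BJ)/def2-SVP: at ωB97M-V/def2-TZVP the order is kept in 135 of these, turned round in none and too close to call in 23; this pair is among those counted. Where a further pair of the class comes in, what the gap is at B3LYP-D3(BJ)/def2-SVP serves as the estimate at ωB97M-V/def2-TZVP, and eight of ten stay within 1.5 kcal/mol of that; against a gap's 0.5 kcal/mol, a barrier's own median move is 0.8 kcal/mol: more, but not twice as much; the 1.5 kcal/mol comes from the spread of the gaps' moves and says nothing of the error of either level. This pair's gap moves by 1.0 kcal/mol, within the allowance of 1.5 kcal/mol; the order of the two holds, with the isobutyl member the lower at B3LYP-D3(BJ)/def2-SVP as at ωB97M-V/def2-TZVP.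

How often such an estimate holds was counted on some computed cases of the class; for further cases it may hold less often.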